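What changes between the open chain and the ring in this step, and which atoms join?

Start with the drawing, `O=[C:7]=[C:1](OC(F)(F)F)/[CH:6]=[CH:5]\[CH:2]=[CH2:8]>>O=[C:7]1[CH2:8][CH:2]=[CH:5][CH:6]=[C:1]1OC(F)(F)F`: the two atoms that join are C7 and C8. C7 is the ketene carbon, bearing its oxygen and double-bonded to C1, and its neighbour C1 carries the trifluoromethoxy group. C8 is a methylene end, double-bonded to C2, and C2 bears one hydrogen. The step drawn here, read from left to right, is a six-electron ring closure of a dienylketene to a cyclohexa-2,4-dienone.

The left side, `[CH2:8]=[CH:2]/[CH:5]=[CH:6]\[C:1](=[C:7]=O)OC(F)(F)F`, is an open chain of six carbons, with the ketene unit at one end and the methylene at the other. The right side, `O=[C:7]1[CH2:8][CH:2]=[CH:5][CH:6]=[C:1]1OC(F)(F)F`, has a ring of six carbons that contains a carbonyl group and two carbon-carbon double bonds. C7-C8 forms and closes the ring. No pair of atoms loses its bond outright. C7-C1 drops to a single bond, C6-C5 drops to a single bond and C2-C8 drops to a single bond. C1-C6 rises to a double bond, and C5-C2 rises to a double bond. The carbonyl carbon C7 has C1 and C8 as its ring neighbours, and C8 is a ring methylene carbon.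

By reaction energy is meant the difference between the reactant and the product, each at its lowest located minimum; the geometries come from B3LYP-D3(BJ)/def2-SVP and stay the same at both levels; electronic energies in the gas phase are used throughout. This step's reaction energy reads -34.2 kcal/mol at B3LYP-D3(BJ)/def2-SVP and -31.9 kcal/mol at B3LYP-D3(BJ)/def2-TZVP: the reaction energy shifts by +2.3 kcal/mol. In this class, with 127 steps counted, shifts run from +2.5 kcal/mol to +4.2 kcal/mol in eight cases of ten, with a median of +3.3 kcal/mol; this step is among those counted and lies under that span. For a further step in this class, the class's rule gives its reaction energy at B3LYP-D3(BJ)/def2-TZVP as the one at B3LYP-D3(BJ)/def2-SVP plus 3.3 kcal/mol, give or take 0.9 kcal/mol, that span's farthest reach from its median; what the margin covers is the shift's spread among the counted steps, not the error of either level. Applied to this step, the rule turns -34.2 kcal/mol into -30.9 kcal/mol (plus 3.3 kcal/mol), where B3LYP-D3(BJ)/def2-TZVP gives -31.9 kcal/mol, 1.0 kcal/mol away, outside the margin.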